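What sits on the reacting atoms? The azide `C=CC[N:9]=[N+:4]=[N-:2]` carries an allyl chain on N9, N4 stands in the middle, and N2 at the far end bears no substituent. The alkene `C/[CH:3]=[CH:5]\[N+](=O)[O-]` has a methyl group on C3 and a nitro group on C5, and each of these two carbons also bears one hydrogen. Each end of the azide can meet each carbon of the alkene, and two pairings exist.

One pairing runs `C=CC[N:9]=[N+:4]=[N-:2].C/[CH:3]=[CH:5]\[N+](=O)[O-]>>C=CC[N:9]1[N:4]=[N:2][C@@H:5]([N+](=O)[O-])[C@H:3]1C`. N9-C3 and N2-C5 form, and the nitro-bearing carbon ends up bonded to the terminal nitrogen N2. This is the nitro-bearing carbon at terminal nitrogen path. The other pairing runs `C=CC[N:9]=[N+:4]=[N-:2].C/[CH:3]=[CH:5]\[N+](=O)[O-]>>C=CC[N:9]1[N:4]=[N:2][C@@H:3](C)[C@H:5]1[N+](=O)[O-]`. N9-C5 and N2-C3 form, and the nitro-bearing carbon ends up bonded to the substituted nitrogen N9. This is the nitro-bearing carbon at substituted nitrogen path. Both products hold a ring of five atoms: N9, N4, N2 and the two former alkene carbons. On both paths C3-C5 and N9-N4 each drop to a single bond.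

What could be foreseen from these drawings alone? The forecaster reasoned that the filled orbital of the azide should act on the empty orbital of the alkene. It reasoned, mistakenly, that the larger lobe of the filled orbital should lie on N2, whereas in an azide that lobe lies on the substituted nitrogen, here N9. It reasoned that the larger lobe of the empty orbital should lie on C3 and away from the nitro group. In the forecaster's picture, the best match would then join N2 to C3 and close N9 onto C5. The other pairing would, in that picture, put N2 on the wrong carbon. The forecaster expected that the nitro-bearing carbon at substituted nitrogen path would have the lower barrier, and it judged that the gap between the two barriers would be clear.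

The level here is ωB97M-V/def2-TZVP//B3LYP-D3(BJ)/def2-SVP in the gas phase and the kind of energy electronic energy, save where another is named; a barrier is measured from the separated molecules. On the order of the two barriers, the blind forecast that the nitro-bearing carbon at substituted nitrogen path would have the lower barrier does not hold: the barrier in electronic energy above the separated molecules at ωB97M-V/def2-TZVP//B3LYP-D3(BJ)/def2-SVP in the gas phase on the nitro-bearing carbon at terminal nitrogen path, 16.3 kcal/mol, is lower than that on the nitro-bearing carbon at substituted nitrogen path, 19.5 kcal/mol. The size of the gap needs a sentence of its own: the blind forecast of 4.0 kcal/mol for the gap by which the nitro-bearing carbon at substituted nitrogen path would lie below the other, both barriers taken in electronic energy above the separated molecules at ωB97M-V/def2-TZVP//B3LYP-D3(BJ)/def2-SVP in the gas phase, came out 7.2 kcal/mol too large.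

A sceptic wants the standing and the gap stated for the paths themselves: the nitro-bearing carbon at terminal nitrogen path is favoured over the nitro-bearing carbon at substituted nitrogen path, of the paths computed, and the barrier in electronic energy above the separated molecules at ωB97M-V/def2-TZVP//B3LYP-D3(BJ)/def2-SVP in the gas phase of the nitro-bearing carbon at substituted nitrogen path lies 3.2 kcal/mol above that of the nitro-bearing carbon at terminal nitrogen path.

What differs between the two transition states? To compare them, the terms have to be fixed: bond orders are Wiberg bond orders in the IAO basis and charges are IAO charges, at B3LYP-D3(BJ)/def2-SVP. How far have the new bonds come on the terminal-nitrogen path? N9-C3 stands at 40% of its change in bond order at the transition state of the nitro-bearing carbon at terminal nitrogen path, and N2-C5 stands at 31% of its change in bond order. And with the other pairing? N9-C5 stands at 33% of its change in bond order at the transition state of the nitro-bearing carbon at substituted nitrogen path, and N2-C3 stands at 43% of its change in bond order. Where do these saddle points stand along their paths? The transition state is early in both paths.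

Next comes the question of where the charge sits. For the substituted end of the azide, the charge on N9 at the transition state of the nitro-bearing carbon at terminal nitrogen path, -0.18 e, and that at the transition state of the nitro-bearing carbon at substituted nitrogen path, -0.17 e, are about the same. At the bare end of the azide, the charge on N2 at the transition state of the nitro-bearing carbon at terminal nitrogen path, -0.14 e, is more positive than that at the transition state of the nitro-bearing carbon at substituted nitrogen path, -0.18 e. The alkene carbons still have to be seen. On the terminal-nitrogen path they carry a charge of -0.06 e on C3 at the transition state of the nitro-bearing carbon at terminal nitrogen path and a charge of -0.15 e on C5. With the partners paired the other way, they carry a charge of -0.08 e on C5 at the transition state of the nitro-bearing carbon at substituted nitrogen path and a charge of -0.11 e on C3.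

Do the two ends of the paths stand apart as well? For the two ring products, the reaction energy in electronic energy between the separate, relaxed molecules of the two sides at ωB97M-V/def2-TZVP//B3LYP-D3(BJ)/def2-SVP in the gas phase on the nitro-bearing carbon at substituted nitrogen path, -36.0 kcal/mol, is lower than that on the nitro-bearing carbon at terminal nitrogen path, -30.7 kcal/mol.

And what do the barriers look like at the level of the geometries themselves? In the calculation, the barrier in electronic energy above the separated molecules at B3LYP-D3(BJ)/def2-SVP in the gas phase on the nitro-bearing carbon at substituted nitrogen path, 12.0 kcal/mol, is higher than that on the nitro-bearing carbon at terminal nitrogen path, 9.5 kcal/mol.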